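Question: how does `C[CH:7]([CH3:3])[NH:9][N:2]=O` fall apart into `[H]/N=C/C` and `CN=O`, in what manner do the bonds change along the path, and how high is the climb?

The answer starts from the structures as drawn. C7 is a saturated carbon that carries two methyl groups, one of them C3, a hydrogen and the nitrogen N9. N9 bears a hydrogen and is joined to N2, the nitrogen of the nitroso group, which has a double bond to oxygen. In the labelled form the step is `C[CH:7]([NH:9][N:2]=O)[CH3:3]>>[H]/[N:9]=[CH:7]/C.O=[N:2][CH3:3]`. The methyl carbon C3 changes its partner: C7-C3 breaks and C3-N2 forms. N9-N2 breaks as well. C7-N9 rises to a double bond, and this gives the imine, while N2 leaves with its oxygen and the methyl group. The reacting atoms C3, C7, N9 and N2 form a ring of four atoms at the transition state.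

What would one expect from these structures alone? The forecaster reasoned that a saturated methyl group would have to reach across to N2 while still partly bound to C7, an awkward move for a group that it thought to lack an orbital able to bridge two centres with ease. From this it expected a costly climb and committed to a value for it. The forecaster judged N9-N2 to be the weakest link of the molecule, joining two nitrogens with lone pairs, and it expected this bond to stretch before C3-N2 changes. The forecaster argued that C3-N2 could form only once the methyl group had swung into reach. With product-like bonding at the saddle point, the transition state should then be late. The forecaster pictured the stretching of the nitrogen-nitrogen bond and the shift of the methyl group as distinct phases, so that the path would run in two stages.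

Now the calculation, followed from the reactant end. Two conventions come in front: what follows is electronic energy at B3LYP-D3(BJ)/def2-SVP in the gas phase wherever nothing else is named, with each barrier counted from the minimum at the reactant end of the path, and by bond order is meant the Wiberg bond order in the IAO basis, by charge the IAO charge.

The place to look on the way up is the four-atom ring, with the two bonds that must go and the one contact that must close: at 25% of the stretch of the path in which the bonds change the electronic energy at B3LYP-D3(BJ)/def2-SVP in the gas phase is 47.0 kcal/mol above the minimum at the reactant end of the path, with C3-N2 at 2.34 Å (bond order 0.05), C7-C3 at 1.75 Å (0.92), N9-N2 at 1.64 Å (0.85).

Next comes the question of where the top of the path lies. The transition state comes at 53% of the stretch of the path in which the bonds change. On its position, the blind forecast that the transition state would be late does not hold: judged by how far the bond changes have come, the transition state is central. For the top itself the geometry level yields a barrier of 76.1 kcal/mol in electronic energy above the minimum at the reactant end of the path at B3LYP-D3(BJ)/def2-SVP in the gas phase. A single-point energy on the same geometry gives a barrier of 80.9 kcal/mol in electronic energy above the minimum at the reactant end of the path at ωB97M-V/def2-TZVP//B3LYP-D3(BJ)/def2-SVP in the gas phase. As to the height, the blind forecast of 55.0 kcal/mol for the barrier in electronic energy above the minimum at the reactant end of the path at B3LYP-D3(BJ)/def2-SVP in the gas phase came out 21.1 kcal/mol too low.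

Beyond the top, the thing to watch is the methyl carbon between its old partner and its new one, and the gap between the two nitrogens: at 74% of the stretch of the path in which the bonds change the electronic energy at B3LYP-D3(BJ)/def2-SVP in the gas phase is 65.3 kcal/mol above the minimum at the reactant end of the path, with C3-N2 at 1.93 Å (bond order 0.72), C7-C3 at 2.52 Å (0.07), N9-N2 at 2.07 Å (0.22).

What remains is how the changes are spread over the path. For the two breaking bonds, along the path N9-N2 and C7-C3 change together. The blind forecast that N9-N2 would change before C3-N2 along the path has the numbers leaning in its favour: the bond orders put N9-N2 ahead, though not by enough on every measure for a firm call. Regarding the number of phases, the forecast that the path would run in two stages does not hold: the path has a single stage.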